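Student: In `O=[N+]([O-])/[CH:4]=[CH:2]/[CH:5]=[CH2:1].C1CC1[CH:8]=[O:9]>>O=[N+]([O-])[C@@H:4]1[CH:2]=[CH:5][CH2:1][O:9][C@H:8]1C1CC1`, which carbon of the diene chain or of the aldehyde group has its charge changed most toward positive on the way to the transition state?

Tutor: As drawn, a butadiene chain with a nitro group at one end meets an aldehyde that bears a cyclopropyl ring. Two bonds form, C4-C8 and C1-O9, and a six-membered ring with one oxygen closes. For the names, partner A is `[CH2:1]=[CH:5]/[CH:2]=[CH:4]/[N+](=O)[O-]`, which bears C1, C2, C4 and C5, and partner B is `[O:9]=[CH:8]C1CC1`, which bears C8 and O9. In the calculation, at the reactant end of the path the two partners lie side by side in one complex.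

The IAO charges on the labelled atoms, at B3LYP-D3(BJ)/def2-SVP, in e, each at the reactant end of the path, at the transition state and at the product end: C4 -0.11, -0.14, -0.07; C2 -0.09, -0.08, -0.15; C5 -0.14, -0.18, -0.14; C1 -0.25, -0.09, -0.04; C8 0.26, 0.18, 0.11; O9 -0.42, -0.41, -0.39.

Among these atoms, the largest shift toward positive charge among the labelled atoms on the way to the transition state is C1's: 0.16 e. C1 is the terminal methylene carbon of the diene chain, the end opposite the nitro group; in the product it is the ring methylene joined to O9, the former aldehyde oxygen.

The Wiberg bond orders (IAO basis, at B3LYP-D3(BJ)/def2-SVP) of the bonds that change, again at the reactant end of the path, the transition state and the product end: C4-C8 0.01, 0.37, 0.94; C1-O9 0.01, 0.45, 0.97; C2-C5 1.11, 1.48, 1.91; C4-C2 1.78, 1.36, 1.01; C5-C1 1.88, 1.36, 1.02; C8-O9 1.85, 1.43, 0.96.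

The synchronicity at the transition state is 0.91: it is counted only over the bonds that form or break (C4-C8 and C1-O9), not over those that only change their order, and 1 would mean that all of them have gone through the same share of their change in bond order.

The transition state has a single imaginary frequency of 535i cm-1; of the stretching of the two forming bonds in that mode C1-O9 makes up the largest share, 56%.

The reacting atoms form a ring of six at the exo transition state, and both molecules have to change shape to close it: to reach its shape at the transition state partner A needs 27.8 kcal/mol of electronic energy and partner B 10.4 kcal/mol at B3LYP-D3(BJ)/def2-SVP in the gas phase: the larger part of the distortion is partner A's. Against that cost of bending the nitrodiene chain and the aldehyde group, the calculation sets an electronic interaction energy of -18.7 kcal/mol between the two distorted partners at the transition state at B3LYP-D3(BJ)/def2-SVP in the gas phase.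

Two of the changing bonds end at C1, the new one to oxygen and the old one to its neighbour in the chain. Added up over the changing bonds that end at one atom, the Wiberg orders at the reactant end of the path, at the transition state and at the product end come to: C1 (C1-O9 and C5-C1): 1.89, 1.81, 1.99, at the transition state neither lowest nor highest by as much as 0.10.

For the closure of C4-C8 and C1-O9 the computed result is a 25.2 kcal/mol barrier in electronic energy above the separated molecules at ωB97M-V/def2-TZVP//B3LYP-D3(BJ)/def2-SVP in the gas phase.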